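`COC(=O)[C:9]1=[C:6](F)[C@@H:4]2CC[C@H:2]1[C:5]2=[O:1]`

What does exchanging the fluoro group on C6 for a bromo group do to the loss of carbon monoxide from this bridged ketone, and to its transition state?

The fluoro member starts from `COC(=O)C1=C(F)[C@@H]2CC[C@H]1C2=O` and the bromo member from `COC(=O)C1=C(Br)[C@@H]2CC[C@H]1C2=O`; the labelled reaction of the fluoro member is `COC(=O)[C:9]1=[C:6](F)[C@@H:4]2CC[C@H:2]1[C:5]2=[O:1]>>COC(=O)[C:9]1=[CH:2]CC[CH:4]=[C:6]1F.[C-:5]#[O+:1]`. In both, the ketone carbon C5 carries O1 and forms a one-carbon bridge between the bridgeheads C2 and C4. The ring double bond joins C6 and C9. C9 bears the ester group and is bonded to C2, while C6 bears the halogen and is bonded to C4. C4-C5 and C2-C5 break, C5 leaves with O1 as carbon monoxide, and the remaining ring is the diene `COC(=O)[C:9]1=[CH:2]CC[CH:4]=[C:6]1F` or `COC(=O)[C:9]1=[CH:2]CC[CH:4]=[C:6]1Br`. C4-C6 rises to a double bond, C9-C2 rises to a double bond, C5-O1 rises to a triple bond and C6-C9 drops to a single bond. The one change sits on C6, an atom that keeps its halogen while its two ring bonds change order, and C6 is next to C4, the bridgehead that loses C4-C5.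

The forecaster reasoned that the larger bromine would feel the nearby carbonyl bridge more and would gain relief as the bridge swung away. It reasoned that a fluoro group on C6 would make the developing diene a poorer donor and would hold back C4-C5. Bromine should withdraw less and should spread charge over its diffuse shell. The forecaster concluded that the bromo member would have the lower barrier and expected a definite gap between the two members.

Barriers are counted from the reactant at its lowest located minimum; unless something else is named they are given in electronic energy, in the gas phase, at ωB97M-V/def2-TZVP//B3LYP-D3(BJ)/def2-SVP. On the direction of the change, the blind forecast that the bromo member would have the lower barrier does not hold: the barrier in electronic energy above the reactant at its lowest located minimum at ωB97M-V/def2-TZVP//B3LYP-D3(BJ)/def2-SVP in the gas phase for the fluoro member, 36.7 kcal/mol, is lower than that for the bromo member, 38.0 kcal/mol. The blind forecast of 1.4 kcal/mol for the gap by which the bromo member would lie below the other, both barriers taken in electronic energy above the reactant at its lowest located minimum at ωB97M-V/def2-TZVP//B3LYP-D3(BJ)/def2-SVP in the gas phase, came out 2.7 kcal/mol too large. In the calculation, the barrier in electronic energy above the reactant at its lowest located minimum at ωB97M-V/def2-TZVP//B3LYP-D3(BJ)/def2-SVP in the gas phase of the bromo member lies 1.3 kcal/mol above that of the fluoro member.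

Now the transition states. The bonds to ask about are the two breaking ones, C4-C5 at the bridgehead next to C6 and C2-C5 at the bridgehead next to C9. The bond orders are of Wiberg's kind, in the IAO basis, at B3LYP-D3(BJ)/def2-SVP. The two members are about the same in the mean share of their change in bond order that the two breaking bonds have made, the share of its change in bond order that C4-C5 has made and the share of its change in bond order that C2-C5 has made, all at the transition state. The two bonds of the fluoro member can also be set against each other. At the transition state of the fluoro member, C4-C5 is further along than C2-C5. As for where the saddle point stands on the path, the transition state is central in both members.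

How evenly do the bonds change in each member? The synchronicity at the transition state of the bromo member, 0.92, is larger than that at the transition state of the fluoro member, 0.84.

What remains is where the step ends, with the diene and carbon monoxide apart from each other. The reaction energy in electronic energy between the separate, relaxed molecules of the two sides at ωB97M-V/def2-TZVP//B3LYP-D3(BJ)/def2-SVP in the gas phase for the bromo member, 9.3 kcal/mol, is higher than that for the fluoro member, 7.6 kcal/mol.

One further comparison comes from the level that supplied the geometries. The barrier in electronic energy above the reactant at its lowest located minimum at B3LYP-D3(BJ)/def2-SVP in the gas phase for the fluoro member, 33.8 kcal/mol, is lower than that for the bromo member, 35.4 kcal/mol.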